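We write the step on the board and look at which groups stand on the reacting atoms: `CNC(=O)/[CH:2]=[CH:9]/[CH2:7][O:4][C:8](N(C)C)=[CH2:1]>>CNC(=O)[C@@H:2]([CH2:1][C:8](N(C)C)=[O:4])[CH:9]=[CH2:7]`. On the left, C2 carries the methylamide group and is double-bonded to C9. C9 is joined to C7, and O4 links C7 to C8. C8 carries a dimethylamino group and is double-bonded to C1, a methylene end. On the right, C1 and C2 are joined, and O4 is bonded to C8 alone.

Reading across the arrow, C1-C2 forms and O4-C7 breaks. In the same step, C8-O4 rises to a double bond and C7-C9 rises to a double bond, and C1-C8 drops to a single bond and C9-C2 drops to a single bond. As drawn, from left to right, this step is a Claisen-type [3,3]-sigmatropic rearrangement of an allyl vinyl or allyl aryl ether, sulfide or amine.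

We take our geometries at B3LYP-D3(BJ)/def2-SVP. The saddle point and the minima on both sides are optimised at that level, and every other level we bring in is a single point on those geometries. At the saddle point the reacting atoms form a ring of six atoms, a chair, with the methylamide's carbonyl group s-trans to the reacting C9-C2 double bond.

Two questions go on the board. How high is the barrier, and what is the reaction energy? And what do other levels give for these two quantities?

Here the level is B3LYP-D3(BJ)/def2-SVP in the gas phase, energies are told in electronic energy and a barrier is measured from the reactant at its lowest located minimum, save where something else is named. The calculation gives a 21.4 kcal/mol barrier at B3LYP-D3(BJ)/def2-SVP in the gas phase, in electronic energy, above the reactant at its lowest located minimum. The step as a whole comes with a -33.4 kcal/mol reaction energy at B3LYP-D3(BJ)/def2-SVP in the gas phase, in electronic energy, between the reactant and the product, each at its lowest located minimum.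

Now we keep the basis set of the geometry's own level and take another functional. On those geometries we arrive at a 27.5 kcal/mol barrier at ωB97X-D/def2-SVP//B3LYP-D3(BJ)/def2-SVP in the gas phase, in electronic energy, above the reactant at its lowest located minimum. For the whole step we write down a -35.5 kcal/mol reaction energy at ωB97X-D/def2-SVP//B3LYP-D3(BJ)/def2-SVP in the gas phase, in electronic energy, between the reactant and the product, each at its lowest located minimum. What separates this barrier from our first one? In electronic energy in the gas phase, the change from B3LYP-D3(BJ)/def2-SVP to ωB97X-D/def2-SVP//B3LYP-D3(BJ)/def2-SVP raises the barrier, counted from the reactant at its lowest located minimum, by 6.1 kcal/mol.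

Next we keep that functional and take another basis set, and we put the same questions to it. On the same geometries we now arrive at a 25.9 kcal/mol barrier at ωB97X-D/6-311+G(d,p)//B3LYP-D3(BJ)/def2-SVP in the gas phase, in electronic energy, above the reactant at its lowest located minimum. Beside it on the board goes a -35.6 kcal/mol reaction energy at ωB97X-D/6-311+G(d,p)//B3LYP-D3(BJ)/def2-SVP in the gas phase, in electronic energy, between the reactant and the product, each at its lowest located minimum. And what separates this barrier from our first one? In electronic energy in the gas phase, the change from B3LYP-D3(BJ)/def2-SVP to ωB97X-D/6-311+G(d,p)//B3LYP-D3(BJ)/def2-SVP raises the barrier, counted from the reactant at its lowest located minimum, by 4.5 kcal/mol.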